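How high is the barrier for this turn? I start from the drawing.

`C[C:3](C)(C)[C:5]([NH:1][c:2]1c(C#N)cc(c(-c2ccc(Cl)cc2Cl)[n:7]1)-c1ccc(cc1)Cl)=[O:4]`

The moving part is C5-N1, the link between the carbonyl carbon and the amide nitrogen. No bond forms or breaks: this is a rotation around the bond from carbon to nitrogen in an N-aryl amide. N1 holds H1 and C2, a carbon of the pyridine ring. C5 holds O4 and C3 of a tertiary butyl group. Beside C2 sit N7 and the carbon with the cyano group. I track C5-N1 from one minimum to the other. OrbMol v2 (a neural network potential) produced the structures and energies.

The forecaster saw the drawing, the type of step and a note on the start, and no number. It reasoned that turning C5-N1 broke the overlap of the nitrogen lone pair with the carbonyl, and it took an ordinary secondary amide as its reference. It judged that the electron-poor pyridine ring competed for that lone pair and could take some of it up at the saddle point. It also thought that the tertiary butyl group strained the start and that O4 sat uneasily facing the cyano group or N7, which put the barrier below the ordinary amide value. It placed the end above the start, reasoning that the ring met the tertiary butyl group there and had to swing out of the amide plane, giving up its conjugation with N1. It supposed that the oxygen repulsion in the start softened that gap a little. At the saddle point, it reasoned, C5-N1 lost its double-bond character and stretched toward a single bond.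

The energies come first. The measure is gas-phase electronic energy, from the starting form. I read a barrier of 6.6 kcal/mol. The path was followed from a single starting conformer. The guess of 15.0 kcal/mol for the barrier was 8.4 kcal/mol too high. The step ends 2.3 kcal/mol above its start, and I count 4.3 kcal/mol for the reverse step. For the end minus the start the guess was 5.5 kcal/mol, 3.2 kcal/mol too high. I note where these energies come from. OrbMol v2 was fitted to ωB97M-V in def2-TZVPD.

I move to the geometry. C2 and H1 trade places: C2 is on the side of O4 in the first minimum, H1 in the second minimum. The dihedral angle O4-C5-N1-H1 reads 76° at the saddle point, against about 160° in the first minimum and about 15° in the second minimum. At the saddle point the dihedral angle O4-C5-N1-C2 comes to -67°; it is about 0° in the first minimum and about -145° in the second minimum. At the transition state both groups on N1 lean toward O4, one on each face of the carbonyl plane. C5-N1 is 1.40 Å in the first minimum, 1.46 Å in the transition state and 1.41 Å in the second minimum. For the axis at the saddle point the guess was 1.45 Å, 0.01 Å too short. I check the atoms around the link. The sum of the three bond angles at N1 reads about 350° at the saddle point, against 358° in the first minimum and 358° in the second minimum. C5-C3 passes from 1.53 Å in the first minimum to 1.51 Å in the transition state and to 1.54 Å in the second minimum. I end on the pyridine side. The group joined through N1-C2 turns as well. At the saddle point the departure from flat about N1-C2 comes to about 25°; it is about 40° in the first minimum and about 15° in the second minimum. The guess that the ring would give up its conjugation with N1 at the end did not hold: the twist about N1-C2 is smaller there than at the start. Just one of the two ways over the top was calculated.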